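The drawing, `C/[N+:8]([CH2-:2])=[CH:6]/C#N.C/[CH:1]=[CH:7]/C=O>>C[N:8]1[CH2:2][C@@H:1](C)[C@H:7](C=O)[C@H:6]1C#N`, tells you straight away which groups sit on the reacting atoms. Take the left-hand partner, `[CH2-:2]/[N+:8](C)=[CH:6]\C#N`, an azomethine ylide. N8 carries a formal positive charge and a methyl group. On one side of it stands C2, a bare methylene end with a formal negative charge. On the other side stands C6, joined to N8 by a double bond as drawn, with one hydrogen and a cyano group on it. So C2, N8 and C6 make a three-atom chain with a carbon at each end. The other partner, `C/[CH:1]=[CH:7]/C=O`, is crotonaldehyde. Its double bond runs between C1 and C7: C1 bears a methyl group and C7 bears the aldehyde group.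

Now look at which end goes to which. The product, `C[C@@H:1]1[CH2:2][N:8](C)[C@H:6](C#N)[C@H:7]1C=O`, shows the pairing: the methylene end C2 is bonded to C1, the methyl-bearing carbon, and C6 is bonded to C7, the aldehyde-bearing carbon. C2-C1 forms and C6-C7 forms in the same step, and C7-C1 drops to a single bond. The product is a saturated five-membered ring with one nitrogen in it. The cyano group on C6 and the aldehyde group on C7 stand on neighbouring ring carbons, and the methyl group on C1 stands next to the ring methylene C2. N8 keeps its methyl group and ends with three single bonds and no formal charge. The cyano and aldehyde groups themselves are drawn intact on both sides. The drawn product also fixes the configuration at C1, C7 and C6. In the calculation the transition state of this step is endo, with the aldehyde carbonyl group s-cis to the reacting C7-C1 double bond.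

No structure was relaxed in a solvent: each number there rests on single points at the gas-phase geometries and is set against the gas phase; energies are electronic, at B3LYP-D3(BJ)/def2-SVP, the barrier counted from the complex of the two partners; 0.5 kcal/mol or less counts as about the same. The structure to ask about is the transition state that joins C2 to C1 and C6 to C7. The calculation gives it a barrier of 3.0 kcal/mol in the gas phase. In acetonitrile the conductor-like model leaves the barrier unchanged to the tenth of a kcal/mol and SMD raises it by 0.1 kcal/mol: both count as about the same as in the gas phase. In toluene the conductor-like model leaves the barrier unchanged to the tenth of a kcal/mol and SMD raises it by 0.1 kcal/mol: both count as about the same as in the gas phase. Acetonitrile and toluene leave the barrier about where the other does, 0.0 kcal/mol apart, both in the conductor-like model. The charges are IAO charges. The labelled atoms are the methylene carbon C2, the nitrogen N8 and the cyano-bearing carbon C6 of the ylide, with the alkene carbons C1 and C7 of the aldehyde; at them C2-C1 forms, C6-C7 forms and C7-C1 drops to a single bond. At the transition state the labelled atoms bear 0.13 e less charge, signs aside, than at the reactant end of the path. Of every 100 steps computed alike whose labelled atoms bear over 0.10 e less charge, signs aside, at the transition state, acetonitrile in the conductor-like model lowers the barrier in 31, leaves it about the same in 37 and raises it in 32: this step is one of the 37 with about the same barrier; in SMD acetonitrile leaves this step's barrier about the same.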